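Read this reaction as drawn, and begin with the groups on its reacting atoms: `Clc1ccc([C:8]#[N+:3][S-:2])cc1.CC(C)(C)[C:5]#[CH:9]>>CC(C)(C)[c:5]1[c:8](-c2ccc(Cl)cc2)[n:3][s:2][cH:9]1`. As drawn, from left to right, this step is a 1,3-dipolar cycloaddition of a nitrile sulfide to an alkyne. What do you find on the nitrile sulfide, `[S-:2][N+:3]#[C:8]c1ccc(Cl)cc1`? C8 carries a phenyl ring with a chlorine para to it, and C8 is drawn with a triple bond to N3. N3 bears the formal positive charge. S2, bonded to N3, bears the formal negative charge and no other group. Now the alkyne, `[CH:9]#[C:5]C(C)(C)C`. C5 carries a tert-butyl group, a carbon with three methyl groups on it, and C9 is the terminal carbon, with one hydrogen. A triple bond joins C5 and C9. Each molecule offers two reacting ends, so which end meets which? As drawn, C8 bonds to C5 and S2 bonds to C9. The carbon with the chlorophenyl ring therefore meets the carbon with the tert-butyl group, and the sulfur meets the carbon with the hydrogen. Two bonds form: C8-C5 and S2-C9. What becomes of the two triple bonds? C8-N3 and C5-C9 are each drawn triple on the left, and on the right each is a bond of the new ring. N3 and S2 remain bonded to each other. And the product, `CC(C)(C)[c:5]1[cH:9][s:2][n:3][c:8]1-c1ccc(Cl)cc1`? It holds a new ring of five atoms and carries no formal charges, with the chlorophenyl ring on C8 and the tert-butyl group on C5 as neighbours, while N3 and S2 bear no substituent. Geometries from B3LYP-D3(BJ)/def2-SVP; on them electronic energies in the gas phase, barriers from the separated molecules. This step's barrier is 18.6 kcal/mol at M06-2X/def2-TZVP and 15.8 kcal/mol at ωB97M-V/def2-TZVP: it moves by -2.8 kcal/mol. Of its class 322 steps are computed alike: for them that move has a median of -1.8 kcal/mol, and eight of ten lie between -2.5 kcal/mol and -1.2 kcal/mol: this step lies under the lower end of that span. A next step of this class computed alike: its barrier at M06-2X/def2-TZVP plus the class's median, give or take 0.7 kcal/mol, is what to expect at ωB97M-V/def2-TZVP: it held in eight of ten or more of these steps. For this step the sum is 16.8 kcal/mol and the barrier at ωB97M-V/def2-TZVP 15.8 kcal/mol: 1.0 kcal/mol apart, outside the allowance; without the median added the miss is 2.8 kcal/mol; this step is one of the 322 steps counted.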